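I start from the reaction as drawn: `[H]/[N:9]=[CH:7]/C=C.C[CH2:1][CH2:4][OH:5]>>[O:5]=[CH2:4].C=C[CH:7]([NH2:9])[CH2:1]C`.

The forecaster thought of a retro-ene-type group transfer at the sight of it. I name the players. Partner A is `C[CH2:1][CH2:4][OH:5]`, which bears C1, H5, C4 and O5, and partner B is `[H]/[N:9]=[CH:7]/C=C`, which bears C7 and N9. I read the drawn change now. Two bonds form, C1-C7 and H5-N9. Two bonds break, C4-C1 and O5-H5. C4-O5 rises to a double bond. C7-N9 drops to a single bond. The reacting atoms form a ring of six atoms: C1, C4, O5, H5, N9 and C7. I note what the ends carry. C1 carries a methyl group. C7 carries a vinyl group. C4 and O5 leave as formaldehyde.

Now I follow the forecaster. The forecaster reasoned that a saturated carbon must migrate here. It reasoned that this carbon would pass through a poorly stabilized five-coordinate bridge between C4 and C7. That cost should lie above the cost of a hydrogen shift of the same topology. The forecaster thought the hydrogen transfer would be facile, with the imine nitrogen as a good proton acceptor. It thought the vinyl group on C7 would delocalize developing charge as that carbon went pyramidal. It concluded that the carbon transfer would carry the cost. A figure for the barrier was guessed on these lines. The forecaster judged the overall reaction to be roughly thermoneutral from the bonds traded. It expected the transition state to sit near the middle of the path for that reason. The forecaster pictured the hydrogen roughly midway between O5 and N9. It expected C1-C7 to be still long at the transition state. A length was guessed for each of these two bonds. The forecaster concluded that the geometry would be central.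

I turn to the calculation and commit to an order: energies, lengths, then bond orders. Barriers are counted from the separated molecules; unless something else is named they are given in electronic energy, in the gas phase, at B3LYP-D3(BJ)/def2-SVP. The step carries a reaction energy of 2.2 kcal/mol in electronic energy between the separate, relaxed molecules of the two sides at B3LYP-D3(BJ)/def2-SVP in the gas phase. I check the climb with two other methods. One gives a barrier of 67.5 kcal/mol in electronic energy above the separated molecules at M06-2X/def2-TZVP//B3LYP-D3(BJ)/def2-SVP in the gas phase. The other gives a barrier of 68.3 kcal/mol in electronic energy above the separated molecules at ωB97M-V/def2-TZVP//B3LYP-D3(BJ)/def2-SVP in the gas phase. Now I split the climb into its parts. The 130.2 kcal/mol of electronic energy to distort partner A, the 8.8 kcal/mol of electronic energy to distort partner B and the electronic interaction energy of -83.3 kcal/mol between them add up to the barrier of 55.7 kcal/mol in electronic energy above the separated molecules at B3LYP-D3(BJ)/def2-SVP in the gas phase. The blind forecast of 52.0 kcal/mol for the barrier in electronic energy above the separated molecules at B3LYP-D3(BJ)/def2-SVP in the gas phase lies 3.7 kcal/mol under the calculated value.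

Next comes the saddle point itself. It carries a single imaginary frequency of 462i cm-1. I take the new carbon-carbon bond. Its final form is C1-C7 at 1.55 Å at the product end of the path. The saddle point has C1-C7 at 2.55 Å at the transition state. The forecast of 2.20 Å for C1-C7 is 0.35 Å shorter than the calculated value. Now the bond that takes up the hydrogen. The finished bond shows H5-N9 at 1.02 Å at the product end of the path. The saddle point has H5-N9 at 1.07 Å at the transition state. The forecast of 1.30 Å for H5-N9 is 0.23 Å longer than the calculated value. I go on to the two breaking bonds. The carbon-carbon bond starts with C4-C1 at 1.53 Å at the reactant end of the path, and the saddle point has C4-C1 at 2.21 Å at the transition state. The hydroxyl bond starts with O5-H5 at 0.98 Å at the reactant end of the path, and the saddle point has O5-H5 at 1.53 Å at the transition state. The imaginary mode comes now. Of the stretching of the four forming and breaking bonds in the imaginary mode, O5-H5 makes up 42%. Of the stretching of the four forming and breaking bonds in the imaginary mode, C4-C1 makes up 37%.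

Which way does charge move? Charges are IAO charges and bond orders are Wiberg bond orders in the IAO basis. Partner A has taken up 0.11 e of charge at the transition state. Partner B has given up 0.11 e of charge at the transition state. For the frontier orbitals, the gap from the HOMO of partner A to the LUMO of partner B at B3LYP-D3(BJ)/def2-SVP, 5.8 eV, is smaller than the gap from the HOMO of partner B to the LUMO of partner A at B3LYP-D3(BJ)/def2-SVP, 8.5 eV.

How far has each bond come? The bond order of C1-C7 at the transition state, 0.27, is smaller than that of H5-N9, 0.72. The bond order of C4-C1 at the transition state, 0.41, is larger than that of O5-H5, 0.17. I put each bond on its own scale. C1-C7 stands at 28% of its change in bond order at the transition state, and H5-N9 stands at 77% of its change in bond order. C4-C1 stands at 59% of its change in bond order, and O5-H5 stands at 80% of its change in bond order. The four forming and breaking bonds have made 61% of their change in bond order on average. The blind forecast that the transition state would be central does not hold: this is a late transition state.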